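In `N#C[C:4]1=[CH:2]C[CH:1]=[CH:3]1.C[C:6](C1CC1)=[S:9]>>C[C@:6]1(C2CC2)[C@@H:2]2C[C@@H:1]([CH:3]=[C:4]2C#N)[S:9]1` I have to make two new bonds: C2-C6 forms and C1-S9 forms. C6-S9 drops to a single bond. C2-C4 drops to a single bond, C3-C1 drops to a single bond, and C4-C3 rises to a double bond. The diene is `N#C[C:4]1=[CH:2]C[CH:1]=[CH:3]1`, a five-membered ring with the cyano group on C4. C2 and C1 are its two ends, joined through the ring methylene.

I hold that diene fixed and change one group. The dienophile of the cyclopropyl member is `C[C:6](=[S:9])C1CC1`. The dienophile of the methoxymethyl member is `COC[C:6](C)=[S:9]`. Both carry a methyl group on C6. The varied group sits on C6 as well, directly on an atom that gains a bond. S9 stands next to C6.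

I write down what is open. What does this swap do to the barrier? Does it touch C2-C6, the bond at the group's own atom? Does it reach C1-S9, at the other end of the dienophile? Where does each reaction end?

I need energies now. I fix the convention: the level is ωB97M-V/def2-TZVP//B3LYP-D3(BJ)/def2-SVP in the gas phase, the energies are given in electronic energy and a barrier is counted from the separated molecules, unless something else is named. I take the barrier question at once. In the calculation, going from the methoxymethyl member to the cyclopropyl member raises the barrier in electronic energy above the separated molecules at ωB97M-V/def2-TZVP//B3LYP-D3(BJ)/def2-SVP in the gas phase by 5.5 kcal/mol, from 5.7 kcal/mol to 11.2 kcal/mol.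

Now I go to each transition state. I take C2-C6 here. How far has it come in each member? What charge sits on C6, and what charge sits on C2? Then C1-S9. How far has it come, and what charges sit on C1 and S9? How evenly do the two new bonds change? I settle the terms: bond orders are Wiberg bond orders in the IAO basis and charges are IAO charges, at B3LYP-D3(BJ)/def2-SVP. On position along the path, the transition state is early in both members. Bond by bond and atom by atom, the two members are about the same in the mean share of their change in bond order that the two forming bonds have made, the charge on C2, the charge on C1, the charge on C6, the charge on S9 and the synchronicity, all at the transition state.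

I move on to the products. The cyclopropyl product is `C[C@@:6]1(C2CC2)[S:9][C@@H:1]2[CH:3]=[C:4](C#N)[C@H:2]1C2`. The methoxymethyl product is `COC[C@:6]1(C)[S:9][C@@H:1]2[CH:3]=[C:4](C#N)[C@H:2]1C2`. In each, C6 and S9 form a two-atom bridge between C2 and C1, C3 and C4 form another, and the ring methylene forms a one-atom bridge. What separates the two ends of the reactions? For these products, the reaction energy in electronic energy between the separate, relaxed molecules of the two sides at ωB97M-V/def2-TZVP//B3LYP-D3(BJ)/def2-SVP in the gas phase for the methoxymethyl member, -33.2 kcal/mol, is lower than that for the cyclopropyl member, -26.8 kcal/mol.

I take one look back at the barriers, now at the level of the optimised geometries. The barrier in electronic energy above the separated molecules at B3LYP-D3(BJ)/def2-SVP in the gas phase for the cyclopropyl member, 5.2 kcal/mol, is higher than that for the methoxymethyl member, -1.1 kcal/mol.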